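An ethyl group and a substituted benzene ring are the only groups on the reacting atoms in `CC[C:5]#[N+:4][S-:6].FC(F)(F)Oc1ccc([C:3]#[N:9])cc1>>CC[c:5]1[n:4][s:6][c:3](-c2ccc(OC(F)(F)F)cc2)[n:9]1`. Partner A is `CC[C:5]#[N+:4][S-:6]`, which bears N4, C5 and S6, and partner B is `[N:9]#[C:3]c1ccc(OC(F)(F)F)cc1`, which bears C3 and N9. In partner A, the ethyl group sits on C5, N4 carries the formal positive charge, and S6, at the end of the chain, carries the formal negative charge. In partner B, C3 bears the benzene ring, which has a trifluoromethoxy group para to the cyano group, and N9 stands at the open end of that cyano group.

As drawn, from left to right, this step is a 1,3-dipolar cycloaddition of a nitrile sulfide to a cyano group.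

The product is a five-membered ring with two nitrogen atoms, one sulfur atom and two carbon atoms. Two bonds form to close it: C5-N9 and S6-C3. Several questions are open at this point. Does the path pass through an intermediate? How long are the forming bonds at the saddle point, and which of them has come further? What remains there of the triple bonds C5-N4 and N9-C3? Which partner gives up electrons?

The path runs in one stage, and its saddle point has a single imaginary frequency of 333i cm-1. The optimised structure there has 2.08 Å for C5-N9 and 2.63 Å for S6-C3 at the transition state. The closed ring has C5-N9 at 1.37 Å at the product end of the path and S6-C3 at 1.75 Å.

Bond orders are Wiberg bond orders in the IAO basis and charges are IAO charges, at B3LYP-D3(BJ)/def2-SVP. The bond order of C5-N9 at the transition state, 0.28, and that of S6-C3, 0.26, are about the same. C5-N9 has made 23% of its change in bond order at the transition state, and S6-C3 has made 22% of its change in bond order. At the transition state, C5-N9 and S6-C3 are about equally far along. The motion across the saddle point is a separate matter: C5-N9 makes up 70% of the stretching of the two forming bonds in the imaginary mode, and S6-C3 makes up 30% of the stretching of the two forming bonds in the imaginary mode. The two triple bonds of the drawing stand at a bond order of 2.24 for C5-N4 at the transition state and a bond order of 2.54 for N9-C3. Where does this place the saddle point between the two ends of the path? On average the two forming bonds stand at 22% of their change in bond order, and the saddle point is early.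

The flow of charge comes next. Partner A has given up 0.08 e of charge at the transition state, and partner B has taken up 0.08 e of charge at the transition state. On S6, the calculation places -0.16 e on S6 at the reactant end of the path and then -0.06 e on S6 at the transition state.

How high is the barrier, and where does the step end? For these energies, the setting, unless another is named: electronic energy, ωB97M-V/def2-TZVP//B3LYP-D3(BJ)/def2-SVP, the gas phase, with a barrier measured from the complex of the two partners. The calculation gives a 15.6 kcal/mol barrier above the complex of the two partners, in electronic energy at ωB97M-V/def2-TZVP//B3LYP-D3(BJ)/def2-SVP in the gas phase. Beyond the saddle point, the step ends with a reaction energy of -48.3 kcal/mol between the minima at the two ends of the path, in electronic energy at ωB97M-V/def2-TZVP//B3LYP-D3(BJ)/def2-SVP in the gas phase.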